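`C=C(C)N=[C:3]=[O:1].N=[CH2:9]`

Question: how high is the barrier for adding the C9-H9 bond of `[CH2:9]=N` across the C3-O1 bond of `C=C(C)N=[C:3]=[O:1]`, and what does the transition state look like?

The forecaster could see the two drawn molecules, the product `[H]/N=[CH:9]\[C:3]([OH:1])=N/C(=C)C` and the list of bonds that change. It could see no energy, no length and no bond order. As drawn, C3-C9 forms, O1-H9 forms and C9-H9 breaks, and the reacting atoms C3, O1, H9 and C9 close a ring of four atoms at the transition state. C3 is the middle carbon of the isocyanate group, whose nitrogen bears an isopropenyl group. C9 is the carbon of the imine and carries H9.

The forecaster reasoned that a hydrogen moving inside so small a ring would meet an awkward geometry, and it expected a high thermal barrier from that. It thought that nothing ionic or catalytic would help, and that the hydrogen would come from a carbon of no special acidity. The forecaster judged that the imine nitrogen would stay out of the ring, so that no wider ring could ease the transfer. It expected only limited help from the groups: the isocyanate carbon should attract the attack, while the isopropenyl group was thought to temper that pull. For the geometry, the forecaster pictured the new carbon-carbon bond as on its way but still long, and it expected the hydrogen to lie about midway between carbon and oxygen. The forecaster assumed that the step would release energy, and it concluded that the transition state should therefore not come late. With the hydrogen pictured midway, it guessed a central transition state.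

Now the calculation, beginning with names: partner A is `[CH2:9]=N`, which bears H9 and C9, and partner B is `C=C(C)N=[C:3]=[O:1]`, which bears O1 and C3.

Geometry comes before energy. The optimised saddle point has C3-C9 measuring 1.57 Å at the transition state, against C3-C9 measuring 1.51 Å at the product end of the path. The blind forecast of 1.95 Å for C3-C9 at the transition state is 0.38 Å longer than the calculated value. The migrating hydrogen is found with O1-H9 measuring 1.41 Å and C9-H9 measuring 1.37 Å. On the oxygen side of the transfer, the forecast of 1.30 Å for O1-H9 is 0.11 Å shorter than the calculated value and counts as a hit.

How far have the bonds come? A convention is needed here: charges are IAO charges and bond orders are Wiberg bond orders in the IAO basis, at B3LYP-D3(BJ)/def2-SVP. In these terms C3-C9 has covered 81% of the way to its product bond order at the transition state, while C9-H9 has covered 55% of the way to its product bond order and O1-H9 has covered 35% of the way to its product bond order. As for the sequence, along the path C3-C9 changes before C9-H9, and along the path C9-H9 and O1-H9 change together. The path runs in two stages through a single transition state, with no minimum between them. Over the whole set, the three forming and breaking bonds have made 57% of their change in bond order on average at the transition state. Regarding the position of the saddle point, the blind forecast that the transition state would be central holds: the transition state is central.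

What remains is the height. For the energies, what follows is electronic energy at ωB97M-V/def2-TZVP on geometries from B3LYP-D3(BJ)/def2-SVP in the gas phase wherever nothing else is named, with each barrier counted from the separated molecules. Splitting the climb between the two molecules, the 26.8 kcal/mol of electronic energy to distort partner A, the 43.8 kcal/mol of electronic energy to distort partner B and the electronic interaction energy of -0.3 kcal/mol between them add up to the barrier of 70.3 kcal/mol in electronic energy above the separated molecules at B3LYP-D3(BJ)/def2-SVP in the gas phase. A second functional yields an 80.3 kcal/mol barrier in electronic energy above the separated molecules at M06-2X/def2-TZVP//B3LYP-D3(BJ)/def2-SVP in the gas phase. The reference calculation arrives at a 78.2 kcal/mol barrier in electronic energy above the separated molecules at ωB97M-V/def2-TZVP//B3LYP-D3(BJ)/def2-SVP in the gas phase. The blind forecast of 42.0 kcal/mol for the barrier in electronic energy above the separated molecules at ωB97M-V/def2-TZVP//B3LYP-D3(BJ)/def2-SVP in the gas phase lies 36.2 kcal/mol under the calculated value.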